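The forecaster could see the drawn structures and the list of bonds that change; it could see no number of the calculation. The step as drawn is `[C@H]12[C@H]([C@:3]([O:1][C:4](=[O:9])C)([C@@H:5](CC(=CC2=O)C)O1)C=C(C)C)OC(C)=O>>[C@@H]1(OC(C)=O)[C@@H]2C(C=C(C)C[C:5](O2)=[C:3]1C=C(C)C)=O.C[C:4](=[O:1])[OH:9]`.

Which bonds change? On the left, C3 bears the acetate group through O1, and C4 of that group carries the carbonyl oxygen O9. C3 also bears an alkenyl group. C5 is bonded to C3, to a ring oxygen and to H5. On the right, O9-H5 forms, while C3-O1 breaks and C5-H5 breaks. O1-C4 turns into a double bond, C4-O9 becomes a single bond, and C5-C3 rises to a double bond. This is a loss of acetic acid from an acetate.

How high should the barrier be? The forecaster pictured a tight ion pair at the saddle point, with cationic character at C3 and a carboxylate-like acetate. It reasoned that C3 was tertiary and carried the isobutenyl group. The forecaster argued that allylic delocalisation should stabilise the developing charge and place the barrier below that of a simple tertiary acetate. The forecaster thought the neighbouring acetoxy-bearing ring carbon would offset a small part of this gain. The forecaster judged the larger penalty to lie in the skeleton: the new double bond at C5 would be a bridgehead alkene, with imperfect overlap between the C5-H5 and C3-O1 bonds. The forecaster concluded that the allylic gain and the bridgehead penalty would nearly cancel.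

How far should the two breaking bonds stretch? The forecaster expected C3-O1 to stretch well ahead of proton transfer. It reasoned that the rigid frame would resist early proton transfer, so C3-O1 should be very stretched at the saddle point. C5-H5 should be only moderately lengthened, with the proton closer to carbon than to O9.

Now for the energies. OrbMol v2 (a neural network potential) gave both energies and geometries. The potential imitates ωB97M-V/def2-TZVPD. Every electronic energy carries a correction from a small network trained on related steps at the potential's target DFT level. The measure is gas-phase electronic energy, from the minimum at the start of the path. The balance of the step is a reaction energy of 3.8 kcal/mol between the minima at either end, with the products still together as one complex. For the climb, the calculation arrives at a 41.3 kcal/mol barrier; the blind forecast of 41.0 kcal/mol for the barrier ended up 0.3 kcal/mol too low. One initial conformer underlies the barrier.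

What has become of C3-O1 at the saddle point? The bond orders are Wiberg's, computed with GFN2-xTB. The optimised structures have a C3-O1 length of 1.46 Å at the reactant end and C3-O1 measuring 2.29 Å at the saddle point. The forecast of 2.35 Å for C3-O1 ended up 0.06 Å too long. Around O1 and C4, the computed values are a bond order of 0.14 for C3-O1, a bond order of 1.54 for O1-C4 and a bond order of 1.37 for C4-O9.

What of the hydrogen on its new partner? O9 and H5 appear in the calculation with O9-H5 at 0.98 Å at the end of the path and O9-H5 measuring 1.37 Å at the transition state. The saddle point also carries a bond order of 0.32 for O9-H5.

The remaining question concerns C5, its neighbour C3 and its hydrogen. Here the computed saddle point has a bond order of 1.26 for C5-C3 and a bond order of 0.52 for C5-H5. For the bond to H5, the geometries give C5-H5 measuring 1.08 Å at the reactant end and C5-H5 measuring 1.26 Å in the transition state. The guess of 1.27 Å for C5-H5 was 0.01 Å too long. The electronic energies hold no zero-point energy, while a hydrogen moves in this step. The drawing leaves out a hydrogen bond from the former H5 to a bridging oxygen, present at the end.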